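`C[CH2:4][OH:7].C[C:9](Cc1ccco1)=[O:8]>>C[CH:4]=[O:7].C[C@@H:9](Cc1ccco1)[OH:8]`

`C[CH2:4][OH:7].COC(=O)OC[C:9](C)=[O:8]>>C[CH:4]=[O:7].COC(=O)OC[C@H:9](C)[OH:8]`

The two reactions shown share their class: either one, taken from left to right as drawn, is an uncatalysed transfer of two hydrogens from an alcohol to a carbonyl group.

The alcohol partner is the same in both reactions: in the 2-furyl member and in the methoxycarbonyloxy member alike, ethanol stands on the left-hand side and acetaldehyde on the right-hand side. Each left-hand side also holds a ketone, with O8 double-bonded to C9 and with a methyl group and a methylene carbon as the other two substituents on C9. Each right-hand side holds a secondary alcohol in its place, in which C9 carries the former H4 and O8 carries the former H7. The right-hand side has two bonds that the left-hand side has not, H4-C9 and H7-O8. Two bonds are gone, H4-C4 and O7-H7. C4-O7 rises to a double bond, and C9-O8 drops to a single bond. The one changed group stands on the methylene carbon attached to C9. In the 2-furyl member it is a furan ring, bonded to that methylene through the ring carbon next to the ring oxygen. In the methoxycarbonyloxy member it is bonded to that methylene through an oxygen atom. On both sides of each reaction, the group sits one atom removed from C9.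

What is compared throughout is the electronic reaction energy in the gas phase; structures are not part of the comparison: reactants and products are those optimised at B3LYP-D3(BJ)/def2-SVP for both levels; right-hand side less left-hand side, taken between the separate, relaxed molecules of the two sides: that is either member's reaction energy; lower means more negative or less positive, and a lower member is named only where the two differ by more than 1.0 kcal/mol. The 2-furyl member's reaction energy at B3LYP-D3(BJ)/def2-SVP amounts to 0.7 kcal/mol, the methoxycarbonyloxy member's to -1.1 kcal/mol: a difference of 1.8 kcal/mol, and the methoxycarbonyloxy member lies lower. At ωB97M-V/def2-TZVP the reaction energy of the 2-furyl member is 1.4 kcal/mol and that of the methoxycarbonyloxy member -0.1 kcal/mol; the difference comes to 1.5 kcal/mol, and the lower value belongs to the methoxycarbonyloxy member. Subtracting the 2-furyl member's reaction energy from the methoxycarbonyloxy member's gives the energy of a formal exchange: the methoxycarbonyloxy member's reaction forwards, the 2-furyl member's backwards. Putting ωB97M-V/def2-TZVP in place of B3LYP-D3(BJ)/def2-SVP shifts the 2-furyl member's reaction energy by +0.7 kcal/mol and the methoxycarbonyloxy member's by +1.0 kcal/mol; the difference reads -1.8 kcal/mol at B3LYP-D3(BJ)/def2-SVP and -1.5 kcal/mol at ωB97M-V/def2-TZVP and so changes by 0.3 kcal/mol. For 249 pairs from 225 reactions of the class, this change of level shifts a reaction energy by 0.6 kcal/mol and the difference within a pair by 0.5 kcal/mol, median sizes; in eight pairs out of ten the difference changes by at most 1.2 kcal/mol; a lower member can be named at B3LYP-D3(BJ)/def2-SVP in 157 pairs: at ωB97M-V/def2-TZVP the same member is lower in 139, the other in none, and the call is too close in 18; that count includes this pair. For a pair of the class that was not counted, carry the difference at B3LYP-D3(BJ)/def2-SVP over unchanged; eight times out of ten the difference at ωB97M-V/def2-TZVP lies within 1.2 kcal/mol of that; of the 157 ranked pairs the ranking survives in 139; single reaction energies are shifted more, but less than twice as much: 0.6 kcal/mol against 0.5 kcal/mol in the median; the counts compare one setting with the other and give no verdict on either level. For this pair the rule is off by 0.3 kcal/mol, a miss within the 1.2 kcal/mol that covers eight pairs in ten; the methoxycarbonyloxy member stays the lower member, at B3LYP-D3(BJ)/def2-SVP and at ωB97M-V/def2-TZVP.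

How often such an estimate holds was counted on some computed cases of the class; for further cases it may hold less often.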